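What sits on the reacting atoms? The reaction as drawn is `CC[C:6]#[N+:5][S-:8].CC(C)(C)[C:9]#[CH:7]>>CC[c:6]1[n:5][s:8][c:9](C(C)(C)C)[cH:7]1`. On the left, C6 carries an ethyl group and a triple bond to N5, and N5 in turn holds S8. N5 bears the positive formal charge and S8 the negative one. In the other partner, C9 carries a tert-butyl group and C7 carries one hydrogen. As drawn, from left to right, this step is a 1,3-dipolar cycloaddition of a nitrile sulfide to an alkyne. Which bonds have to form? The two new bonds are C6-C7 and S8-C9. The drawn product holds a five-membered ring.

What should the climb cost? The forecaster judged the dipole soft and expected a low barrier. It reasoned that the cost would lie mainly in bending the linear dipole, with some bending of the alkyne. What should the step release? The forecaster expected a strongly downhill step. It reasoned that two strong new bonds and a stabilised ring would outweigh one alkyne pi bond, one nitrile-like pi bond and the weak dipole.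

A number means nothing until its terms are fixed: energies are given in electronic energy at ωB97M-V/def2-TZVP//B3LYP-D3(BJ)/def2-SVP in the gas phase, unless something else is named, and a barrier is counted from the separated molecules. How high, then, is the saddle point? The calculation gives a barrier of 11.1 kcal/mol in electronic energy above the separated molecules at ωB97M-V/def2-TZVP//B3LYP-D3(BJ)/def2-SVP in the gas phase. The blind forecast of 12.0 kcal/mol for the barrier in electronic energy above the separated molecules at ωB97M-V/def2-TZVP//B3LYP-D3(BJ)/def2-SVP in the gas phase was 0.9 kcal/mol too high, which counts as a hit.

Is that the sole way to count? A second count arrives at a barrier of 16.6 kcal/mol in electronic energy above the complex of the two partners at ωB97M-V/def2-TZVP//B3LYP-D3(BJ)/def2-SVP in the gas phase. Counted from the complex of the two partners the barrier in electronic energy at B3LYP-D3(BJ)/def2-SVP in the gas phase is 7.3 kcal/mol higher than counted from the separated molecules. The depth of the complex is no sharp number here: in a double-zeta basis close partners borrow each other's basis functions, and that lowers both the complex and the transition state by a few kcal/mol against the separated molecules.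

Next comes the method. What happens when the geometries stay fixed and the energy is taken again? On the geometries optimised at B3LYP-D3(BJ)/def2-SVP, the saddle point's and those of the minima on both sides, the barrier in electronic energy above the separated molecules in the gas phase comes to 5.6 kcal/mol at B3LYP-D3(BJ)/def2-SVP, 13.5 kcal/mol at B3LYP/6-31G(d), 7.9 kcal/mol at PBE0-D3(BJ)/def2-TZVP, 10.0 kcal/mol at ωB97X-D/def2-SVP and 11.1 kcal/mol at ωB97M-V/def2-TZVP. What does each change amount to, step by step? In electronic energy in the gas phase, the change from B3LYP-D3(BJ)/def2-SVP to PBE0-D3(BJ)/def2-TZVP//B3LYP-D3(BJ)/def2-SVP raises the barrier, counted from the separated molecules, by 2.4 kcal/mol. In electronic energy in the gas phase, the change from B3LYP-D3(BJ)/def2-SVP to ωB97X-D/def2-SVP//B3LYP-D3(BJ)/def2-SVP raises the barrier, counted from the separated molecules, by 4.4 kcal/mol. In electronic energy in the gas phase, the change from B3LYP-D3(BJ)/def2-SVP to B3LYP/6-31G(d)//B3LYP-D3(BJ)/def2-SVP raises the barrier, counted from the separated molecules, by 7.9 kcal/mol.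

What remains to ask is what a surrounding continuum does. Going from the gas phase to a conductor-like polarizable continuum model of toluene at B3LYP-D3(BJ)/def2-SVP, in electronic energy, raises the barrier, counted from the separated molecules, by 1.6 kcal/mol, and going from the gas phase to the SMD (solvation model based on density) continuum model of toluene at B3LYP-D3(BJ)/def2-SVP, in electronic energy, raises the barrier, counted from the separated molecules, by 2.7 kcal/mol. Going from the gas phase to a conductor-like polarizable continuum model of acetonitrile at B3LYP-D3(BJ)/def2-SVP, in electronic energy, raises the barrier, counted from the separated molecules, by 3.1 kcal/mol, and going from the gas phase to the SMD (solvation model based on density) continuum model of acetonitrile at B3LYP-D3(BJ)/def2-SVP, in electronic energy, raises the barrier, counted from the separated molecules, by 3.6 kcal/mol.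

Where does the step lead? The path has a reaction energy of -73.7 kcal/mol in electronic energy between the minima at the two ends of the path at B3LYP-D3(BJ)/def2-SVP in the gas phase. It also has a reaction energy of -79.3 kcal/mol in electronic energy between the minima at the two ends of the path at ωB97M-V/def2-TZVP//B3LYP-D3(BJ)/def2-SVP in the gas phase. The step has a reaction energy of -84.9 kcal/mol in electronic energy between the separate, relaxed molecules of the two sides at ωB97M-V/def2-TZVP//B3LYP-D3(BJ)/def2-SVP in the gas phase. The blind forecast of -72.0 kcal/mol for the reaction energy in electronic energy between the separate, relaxed molecules of the two sides at ωB97M-V/def2-TZVP//B3LYP-D3(BJ)/def2-SVP in the gas phase was 12.9 kcal/mol too high.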